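On the left stand two ketenes. In `CCC(C)=[C:3]=[O:7]` the terminal ketene carbon carries an ethyl and a methyl group, and its neighbour C3 is double-bonded to O7. In `C[C:1](F)=[C:9]=O` the terminal carbon C1 carries a methyl group and a fluorine atom, and its neighbour C9 is the central ketene carbon with its own oxygen. In `CC/C(C)=[C:3]1\[O:7][C:9](=O)[C@:1]1(C)F` the atoms C1, C3, O7 and C9 make up a four-membered ring. C1-C3 and C9-O7 are the new bonds, C1-C9 drops to a single bond, and C3-O7 drops to a single bond. The carbon with the ethyl and methyl groups lies outside the ring, double-bonded to C3, and C1 now bears its methyl group and fluorine atom as a stereocentre beside the ring carbonyl at C9.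

The step drawn here, read from left to right, is a [2+2] cycloaddition of two ketenes to a 4-alkylidene beta-lactone (the diketene type).

How high is the saddle point on the way from these two molecules to this ring? And what number does that one saddle point take in each kind of energy?

The bare electronic energy comes first: what follows is electronic energy at ωB97M-V/def2-TZVP on geometries from B3LYP-D3(BJ)/def2-SVP in the gas phase wherever nothing else is named, with each barrier counted from the separated molecules. For this step the calculation finds a barrier in electronic energy above the separated molecules at ωB97M-V/def2-TZVP//B3LYP-D3(BJ)/def2-SVP in the gas phase that comes to 16.6 kcal/mol.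

Zero-point energy is the next term to bring in, and the step then shows a barrier in electronic energy with zero-point energy above the separated molecules at ωB97M-V/def2-TZVP//B3LYP-D3(BJ)/def2-SVP in the gas phase that comes to 17.5 kcal/mol. In the calculation, going from electronic energy to electronic energy with zero-point energy at B3LYP-D3(BJ)/def2-SVP in the gas phase moves the barrier, counted from the separated molecules, by 0.9 kcal/mol, which counts as about the same.

The enthalpy of activation is the difference in enthalpy between the transition state and the separated reactants, the heat taken up at constant pressure in reaching the saddle point. This saddle point stands at a barrier in enthalpy above the separated molecules at ωB97M-V/def2-TZVP//B3LYP-D3(BJ)/def2-SVP in the gas phase that comes to 16.9 kcal/mol. Put as a shift, going from electronic energy to enthalpy at B3LYP-D3(BJ)/def2-SVP in the gas phase moves the barrier, counted from the separated molecules, by 0.3 kcal/mol, which counts as about the same.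

What happens on the step to free energy? With harmonic vibrations the computed value is a barrier in free energy (harmonic, 1 atm) above the separated molecules at ωB97M-V/def2-TZVP//B3LYP-D3(BJ)/def2-SVP in the gas phase that comes to 30.3 kcal/mol. Here going from electronic energy to free energy (harmonic, 1 atm) at B3LYP-D3(BJ)/def2-SVP in the gas phase raises the barrier, counted from the separated molecules, by 13.7 kcal/mol.

How does the treatment of the low modes enter? The calculation has a barrier in free energy (low modes after Grimme, 1 atm) above the separated molecules at ωB97M-V/def2-TZVP//B3LYP-D3(BJ)/def2-SVP in the gas phase that comes to 31.1 kcal/mol. For this treatment, going from electronic energy to free energy (low modes after Grimme, 1 atm) at B3LYP-D3(BJ)/def2-SVP in the gas phase raises the barrier, counted from the separated molecules, by 14.5 kcal/mol.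

The standard state is the last choice to go through. The harmonic treatment gives a barrier in free energy (harmonic, 1 M) above the separated molecules at ωB97M-V/def2-TZVP//B3LYP-D3(BJ)/def2-SVP in the gas phase that comes to 28.4 kcal/mol, and going from electronic energy to free energy (harmonic, 1 M) at B3LYP-D3(BJ)/def2-SVP in the gas phase raises the barrier, counted from the separated molecules, by 11.8 kcal/mol. The Grimme treatment of the low modes gives a barrier in free energy (low modes after Grimme, 1 M) above the separated molecules at ωB97M-V/def2-TZVP//B3LYP-D3(BJ)/def2-SVP in the gas phase that comes to 29.2 kcal/mol, and going from electronic energy to free energy (low modes after Grimme, 1 M) at B3LYP-D3(BJ)/def2-SVP in the gas phase raises the barrier, counted from the separated molecules, by 12.6 kcal/mol.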